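The forecaster could see the two ends of the step and the list of bonds that change, but it could see no number of the calculation. The step as drawn is `C[NH:9][C@@H:2](C)[CH2:7][OH:6]>>C[NH:9][CH2:7][C@@H:2](C)[OH:6]`. In the reactant N9 is bonded to C2 and O6 to C7, and in the product the two groups have traded places. C7-N9 and C2-O6 form, while C7-O6 and C2-N9 break. C2 and N9 each carry a methyl group. At the transition state the reacting atoms form a ring of four atoms.

How high should the barrier be? The forecaster reasoned that both groups must cross the carbon-carbon bond in one movement. It thought that nothing would assist such an exchange. It judged nitrogen and oxygen to be poor bridging groups between two saturated carbons, which is probably mistaken for nitrogen, since an amine bridges well through its lone pair, as in aziridinium ions. In the forecaster's view, the barrier should therefore stand above what a single migration needs.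

How should the saddle point look? The forecaster reasoned that the two isomers would be of similar stability. The transition state should then lie central along the path, and both groups should stand midway across. Long partial bonds of similar length were expected at C7. The forecaster reasoned that the smaller oxygen would give C7-O6 the shorter partial bond.

What lengths does the optimised structure have at C7? The breaking bond comes first. The reactant end has C7-O6 measuring 1.41 Å at the reactant end of the path, and the saddle point has C7-O6 measuring 2.15 Å at the transition state. The forecast of 1.95 Å for C7-O6 is 0.20 Å shorter than the calculated value.

The new bond at C7 is C7-N9. The product end has C7-N9 measuring 1.45 Å at the product end of the path, and the saddle point has C7-N9 measuring 1.71 Å at the transition state. The forecast of 2.05 Å for C7-N9 is 0.34 Å longer than the calculated value.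

The remaining pair of bonds lies at C2. There the reactant end has C2-N9 measuring 1.46 Å at the reactant end of the path, and the saddle point has C2-N9 measuring 1.75 Å at the transition state. For the two contacts to oxygen, C2-O6 at the transition state, 2.20 Å, is longer than C7-O6, 2.15 Å. The product end then has C2-O6 measuring 1.42 Å at the product end of the path. The motion across this structure comes with a single imaginary frequency of 841i cm-1.

What does the crossing cost? The level is ωB97M-V/def2-TZVP//B3LYP-D3(BJ)/def2-SVP in the gas phase and the energies are given in electronic energy, unless something else is named; a barrier is counted from the minimum at the reactant end of the path. Across the whole step the calculation gives a reaction energy in electronic energy between the minima at the two ends of the path at ωB97M-V/def2-TZVP//B3LYP-D3(BJ)/def2-SVP in the gas phase that comes to -1.1 kcal/mol. The climb to the saddle point comes out as a barrier in electronic energy above the minimum at the reactant end of the path at ωB97M-V/def2-TZVP//B3LYP-D3(BJ)/def2-SVP in the gas phase that comes to 87.6 kcal/mol. The blind forecast of 76.0 kcal/mol for the barrier in electronic energy above the minimum at the reactant end of the path at ωB97M-V/def2-TZVP//B3LYP-D3(BJ)/def2-SVP in the gas phase lies 11.6 kcal/mol under the calculated value.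

The remaining question is the look of the saddle point. The charges are IAO charges and the bond orders are of Wiberg's kind, in the IAO basis, at B3LYP-D3(BJ)/def2-SVP. How far have the four bonds come? The bonds to nitrogen carry a C7-N9 bond order of 0.64 at the transition state and a C2-N9 bond order of 0.60. The bonds to oxygen carry a C2-O6 bond order of 0.21 and a C7-O6 bond order of 0.23. On the new bonds, C7-N9 has covered 62% of the way to its product bond order, and C2-O6 has covered 19% of the way to its product bond order. On the old bonds, C7-O6 has covered 79% of the way to its product bond order, and C2-N9 has covered 41% of the way to its product bond order. Along the path C7-O6 changes before C2-O6, and the path has a single stage. The four forming and breaking bonds have made 50% of their change in bond order on average at the transition state. The structure also has a synchronicity of 0.73 at the transition state. The blind forecast that the transition state would be central holds: this is a central transition state.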